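`Br[C:3]#[N+:8][O-:2].COC(=O)[C:9]#[C:7]C(C)(C)C`

The ring to watch runs C3, N8, O2, C7, C9, and the reaction as drawn is `Br[C:3]#[N+:8][O-:2].COC(=O)[C:9]#[C:7]C(C)(C)C>>COC(=O)[c:9]1[c:3](Br)[n:8][o:2][c:7]1C(C)(C)C`. As drawn, from left to right, this step is a 1,3-dipolar cycloaddition of a nitrile oxide to an alkyne.

First molecule on the left: `[O-:2][N+:8]#[C:3]Br`, bromonitrile oxide, a three-atom chain C3, N8, O2. C3 carries the bromine and is triple-bonded to N8; N8 has a formal plus charge and O2, at the end of the chain, a formal minus charge. The other molecule, `COC(=O)[C:9]#[C:7]C(C)(C)C`, is an alkyne with its triple bond between C9 and C7. C9 carries a methyl ester group and C7 a tert-butyl group. On the right stands one molecule, `COC(=O)[c:9]1[c:3](Br)[n:8][o:2][c:7]1C(C)(C)C`, an isoxazole with no formal charges: a five-membered ring with O2 and N8 as neighbours. Two bonds are new there, and each joins an end of the chain to an end of the alkyne. C3-C9 forms between the bromine-bearing carbon and the ester-bearing carbon. O2-C7 forms between the oxygen and the carbon bearing the tert-butyl group. The drawing breaks no bond outright. Both triple bonds are gone: C3-N8 drops to a double bond in the ring, and C9-C7 drops to a double bond as well.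

The class is one in which two molecules become one; the geometries, the harmonic frequencies and the energies all come from one level, B3LYP-D3(BJ)/def2-SVP in the gas phase; both reaction energies are taken between the separate, relaxed molecules of the two sides, the reactant side's energy being taken off the product side's. The correction of this step is +4.2 kcal/mol: its reaction energy is -91.6 kcal/mol in electronic energy and -87.4 kcal/mol with zero-point energy. The correction is a change in zero-point energy, the energy that every vibration keeps even at absolute zero: where two molecules join, part of their translation and rotation turns into new vibrations, which add to the product side's zero-point energy. Taking every class together, over 22,029 computed steps in which two molecules become one, none larger than 28 non-hydrogen atoms, the corrections have their median at +4.5 kcal/mol; +3.4 kcal/mol to +5.6 kcal/mol holds four in five; for a step whose class is not counted, that gives: electronic reaction energy plus 4.5 kcal/mol, margin 1.1 kcal/mol. That count is mostly of cycloadditions, though, and a whole class of any kind can lie outside its margin. In this one class 231 steps are counted: median correction +4.7 kcal/mol, four fifths of them between +3.9 kcal/mol and +5.1 kcal/mol; this step's own correction lies inside that range. For a further step of the class: add 4.7 kcal/mol to its electronic reaction energy to obtain the one with zero-point energy; margin 0.8 kcal/mol, that range's farthest reach from its median; the margins told here describe the correction's spread, not the reaction energy's accuracy. The coarser rule, worked on this step, gives -87.1 kcal/mol where the calculation has -87.4 kcal/mol: 0.3 kcal/mol apart, inside the coarser rule's margin of 1.1 kcal/mol. By the class's rule the estimate is -91.6 kcal/mol plus 4.7 kcal/mol, or -86.9 kcal/mol: a gap of 0.5 kcal/mol to the computed -87.4 kcal/mol, inside that rule's margin of 0.8 kcal/mol; the nearer estimate is the coarser one.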